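The forecaster thought first of a cycloaddition in which both new bonds would close in a single transition state. The drawn structures set the frame: `F/[CH:2]=[CH:7]/[CH:5]=[CH2:8].CC(=O)/[CH:4]=[CH:3]/C(F)(F)F>>CC(=O)[C@H:4]1[CH2:8][CH:5]=[CH:7][C@H:2](F)[C@@H:3]1C(F)(F)F`. A four-carbon chain with a fluorine atom on C2 meets an alkene whose C4 bears the acetyl group and whose C3 bears the trifluoromethyl group. C8-C4 forms and C2-C3 forms, so a cyclohexene ring closes.

The forecaster reasoned that the fluorine lone pair would push the largest coefficient of the occupied orbital onto C8. It reasoned that C3 should be the most electrophilic site of the alkene. The forecaster judged that pairing C8 with C4 and C2 with C3 would be the poorer orbital match of the two possible pairings. It expected this mismatch to raise the barrier, and it expected the exo arrangement and the contact of two substituted carbons to raise it further. On the lengths, the forecaster argued that C8-C4 should be the shorter of the two forming bonds, since it thought an unsubstituted terminal carbon would approach more easily. The forecaster pictured C2-C3 as the bond that would trail. It assumed that both distances would still exceed a single bond and that the alkene would be only partly pyramidalised, so the forecaster guessed a central transition state.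

Naming comes next: partner A is `[CH2:8]=[CH:5]/[CH:7]=[CH:2]/F`, which bears C2, C5, C7 and C8, and partner B is `CC(=O)/[CH:4]=[CH:3]/C(F)(F)F`, which bears C3 and C4. At the saddle point the reacting atoms form a ring of six atoms, in the exo shape, with the acetyl carbonyl group s-cis to the reacting double bond beside it, and the path runs in one stage. The optimised saddle point has C8-C4 at 2.39 Å at the transition state. The forecast of 2.15 Å for C8-C4 is 0.24 Å shorter than the calculated value. The other forming bond appears as C2-C3 at 2.13 Å. For this second contact, the forecast of 2.40 Å for C2-C3 is 0.27 Å longer than the calculated value.

Before bond orders and charges enter, a convention is needed: charges are IAO charges and bond orders are Wiberg bond orders in the IAO basis, at B3LYP-D3(BJ)/def2-SVP. In these terms C8-C4 has covered 30% of the way to its product bond order at the transition state, and C2-C3 has covered 39% of the way to its product bond order. Across the pair, the two forming bonds have made 34% of their change in bond order on average. On where the saddle point lies along the path: the blind forecast that the transition state would be central does not hold: this is an early transition state. As to the flow of charge between the molecules, partner A has given up 0.15 e of charge at the transition state. The frontier orbitals can be set beside this, for the gap from the HOMO of partner B to the LUMO of partner A at B3LYP-D3(BJ)/def2-SVP, 6.5 eV, is larger than the gap from the HOMO of partner A to the LUMO of partner B at B3LYP-D3(BJ)/def2-SVP, 4.1 eV.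

The energies remain. Their convention is this: what follows is free energy (low modes after Grimme, 1 M) at M06-2X/def2-TZVP on geometries from B3LYP-D3(BJ)/def2-SVP in the gas phase wherever nothing else is named, with each barrier counted from the separated molecules. The shaping of the two molecules has its cost, and the electronic distortion energy of partner B at B3LYP-D3(BJ)/def2-SVP in the gas phase, 11.4 kcal/mol, is smaller than that of partner A, 18.7 kcal/mol. Set against these costs, the calculation finds an electronic interaction energy of -22.6 kcal/mol between the two distorted partners at the transition state at B3LYP-D3(BJ)/def2-SVP in the gas phase. The surrounding medium was varied as well, and going from the gas phase to the SMD (solvation model based on density) continuum model of acetonitrile at B3LYP-D3(BJ)/def2-SVP, in electronic energy, moves the barrier, counted from the separated molecules, by 0.7 kcal/mol, which counts as about the same. For the reaction as a whole the computed value is a reaction energy in free energy (low modes after Grimme, 1 M) between the separate, relaxed molecules of the two sides at M06-2X/def2-TZVP//B3LYP-D3(BJ)/def2-SVP in the gas phase that comes to -28.0 kcal/mol. The climb to the saddle point comes out as a 27.9 kcal/mol barrier in free energy (low modes after Grimme, 1 M) above the separated molecules at M06-2X/def2-TZVP//B3LYP-D3(BJ)/def2-SVP in the gas phase. The blind forecast of 28.0 kcal/mol for the barrier in free energy (low modes after Grimme, 1 M) above the separated molecules at M06-2X/def2-TZVP//B3LYP-D3(BJ)/def2-SVP in the gas phase lies 0.1 kcal/mol over the calculated value and counts as a hit.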